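Let us put the step on the board as drawn: `C[C-:9]=[N+:3]=[C:4](C)[CH2:1][CH3:6]>>C[C:9](=[N:3][C:4](C)=[CH2:1])[CH3:6]`.

Of the atoms along the cumulated carbon-nitrogen-carbon unit, whose charge turns more negative than any other on the way to the transition state?

The reactant is a chain in which a nitrogen with a formal positive charge is doubly bonded to two carbons, one of them formally anionic with a methyl group, the other bearing a methyl and an ethyl group. The terminal methyl of that ethyl group migrates: C6-C9 forms and C6-C1 breaks, and we arrive at an imine nitrogen joined to an isopropenyl group.

In e, and in the order reactant end of the path, transition state, product end, the labelled atoms bear these IAO charges, at B3LYP-D3(BJ)/def2-SVP: C9 -0.09, 0.08, 0.20; C6 -0.38, -0.45, -0.42; C1 -0.23, -0.25, -0.37; C4 0.05, 0.07, 0.13; N3 -0.03, -0.17, -0.27.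

N3 is the central nitrogen of the chain, drawn cationic on the left and neutral on the right, and among the labelled atoms N3 has become more negative by 0.14 e on the way to the transition state, more than any other.

C9 is the carbon drawn with the formal negative charge, with one methyl group beside it at the start and the migrating methyl arriving at it; on the way to the transition state C9 has become more positive by 0.17 e: the largest such shift among the labelled atoms.

Of the whole shift in charge on the labelled atoms about half lies before the transition state.

Again reactant end, transition state, product end of the path: the Wiberg orders (IAO basis, at B3LYP-D3(BJ)/def2-SVP) of the bonds that change: C6-C9 0.00, 0.41, 1.02; C6-C1 1.03, 0.54, 0.01; C4-C1 1.00, 1.35, 1.82; C4-N3 1.59, 1.32, 1.10.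

The migrating methyl carbon C6 is the atom common to C6-C9 and C6-C1, held between the old methylene carbon and the formerly anionic carbon.

A synchronicity of 1 would mean that the bonds that form or break (C6-C9 and C6-C1) have all gone through the same share of their change in bond order at the transition state; it is 0.91, and the bonds that only change their order are not counted in it.

For this methyl migration across the nitrogen-centred chain, we get from the calculation a barrier in electronic energy above the minimum at the reactant end of the path at ωB97M-V/def2-TZVP//B3LYP-D3(BJ)/def2-SVP in the gas phase that comes to 59.9 kcal/mol.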